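`CC(C)O[C@@H:8]1[C:3](C)=[CH:7][S:1]1>>CC(C)O/[CH:8]=[C:3](\C)[CH:7]=[S:1]`

`C[C:3]1=[CH:7][S:1][C@@H:8]1Br>>C/[C:3]([CH:7]=[S:1])=[CH:8]\Br`

Read from left to right, both reactions drawn here are of one class: each is a four-electron ring opening of a 2H-thiete.

The ring stays the same in the isopropoxy member and the bromo member: four atoms, one sulfur and three carbons, with one double bond inside the ring. In both, C3 carries a methyl group, C7 carries a hydrogen and is bonded to S1, and C8 sits between S1 and C3. One bond breaks, S1-C8, and the ring opens; no new bond forms between separate atoms. In the same step S1-C7 rises to a double bond, C3-C8 rises to a double bond, and C7-C3 drops to a single bond. The one change is the group on C8: an isopropoxy group, bound through its oxygen, in the isopropoxy member, and a bromine atom in the bromo member. That group sits directly on C8, one end of the breaking bond. Each product is an open-chain thioaldehyde, with S1 at the end of the chain on C7 and the varied group still on C8.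

A gap is called only where it is larger than 1.0 kcal/mol; the level B3LYP-D3(BJ)/def2-SVP and the gas phase apply to every barrier here; the geometries come from B3LYP-D3(BJ)/def2-SVP for both kinds of energy, the harmonic frequencies from the same level; either member's barrier starts from the reactant at its lowest located minimum; a free energy here means 298.15 K and an ideal gas at 1 atm for every molecule.

In electronic energy the barrier is 8.8 kcal/mol for the isopropoxy member and 19.6 kcal/mol for the bromo member; the gap is 10.8 kcal/mol, and the lower barrier is the isopropoxy member's.

The barriers in free energy are 8.1 kcal/mol for the isopropoxy member and 18.5 kcal/mol for the bromo member; between the two lies a gap of 10.4 kcal/mol, the isopropoxy member being the lower.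

From electronic energy to free energy the isopropoxy member's barrier moves by -0.7 kcal/mol and the bromo member's by -1.1 kcal/mol; the bromo member's barrier less the isopropoxy member's makes a gap of +10.8 kcal/mol before the change and of +10.4 kcal/mol after, a move of 0.4 kcal/mol.

Taking the counted pairs of the class together, 54 pairs of 45 reactions, the same change of the kind of energy moves a barrier by 0.9 kcal/mol in the median and a pair's gap by 0.2 kcal/mol, sizes without sign; eight of ten gaps move by 0.5 kcal/mol or less; 37 of the pairs have a gap that is called in electronic energy: in free energy the order is kept in 35 of these, turned round in none and too close to call in 2; the count takes in this pair too.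

If a further pair of this class is in question, the gap in electronic energy stands for the gap in free energy, give or take 0.5 kcal/mol in eight cases of ten; a single barrier is another matter: its median move, 0.9 kcal/mol, is at least twice the gap's, 0.2 kcal/mol; the 0.5 kcal/mol comes from the spread of the gaps' moves and says nothing of the error of the harmonic treatment.

This pair's own move of the gap, 0.4 kcal/mol, lies within the 0.5 kcal/mol that covers eight cases of ten; the pair's order holds: the isopropoxy member has the lower barrier in electronic energy and in free energy.

How often such an estimate holds was counted on some computed cases of the class; for further cases it may hold less often.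

With the geometries unchanged, a better level, ωB97M-V/def2-TZVP, gives electronic barriers of 14.4 kcal/mol for the isopropoxy member and 26.6 kcal/mol for the bromo member.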